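`C/[CH:2]=[S+:4]/[O-:5].c1coc([C:6]2=[CH:1]CCCC2)n1`

Take the ring of five atoms in which the bonds change: C2, S4 and O5 come from one molecule, C1 and C6 from the other. Here is the reaction as drawn, with those labels on the atoms: `C/[CH:2]=[S+:4]/[O-:5].c1coc([C:6]2=[CH:1]CCCC2)n1>>C[C@@H:2]1[S:4][O:5][C@H:1]2CCCC[C@@:6]12c1ncco1`. As drawn, from left to right, this step is a 1,3-dipolar cycloaddition of a sulfine (a thiocarbonyl oxide) to an alkene.

Read the two partners one at a time. Start with the left-hand partner. C2 carries a methyl group and one hydrogen and stands double-bonded to S4. S4 carries a formal plus charge and is bonded to O5, which carries a formal minus charge. That gives you a chain of three atoms with C2 and O5 at its two ends. Now the right-hand partner. You see a six-membered carbon ring with one double bond, from C6 to C1. C1 bears one hydrogen. C6 bears a further ring, five-membered, holding one oxygen and one nitrogen and attached through the carbon between them.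

Now look across the arrow. Two bonds form: C2-C6 and O5-C1. C2-S4 drops to a single bond, and C6-C1 drops to a single bond. The new five-membered ring runs C2, S4, O5, C1, C6, and it shares the bond between C1 and C6 with the six-membered carbon ring. The formal charges on S4 and O5 are gone.

That is what the drawing tells you. For the rest you need the calculation and its two conventions. Unless something else is named, an energy here is an electronic energy at B3LYP-D3(BJ)/def2-SVP in the gas phase, and a barrier is counted from the complex of the two partners. By bond order is meant the Wiberg bond order in the IAO basis. The path runs in one stage.

Walk it from the reactant end, and keep your eyes on the pair C2 and C6 and the pair O5 and C1. At 27% of the stretch of the path in which the bonds change the electronic energy at B3LYP-D3(BJ)/def2-SVP in the gas phase is 13.6 kcal/mol above the complex of the two partners, with C2-C6 at 2.50 Å (bond order 0.14), O5-C1 at 2.23 Å (0.19).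

Where does the transition state lie? The transition state lies at 48% of the stretch of the path in which the bonds change. And how far have the bond changes come there? Judged by how far the bond changes have come, the transition state is early. How high is the barrier? The calculation finds a barrier of 17.8 kcal/mol in electronic energy above the complex of the two partners at B3LYP-D3(BJ)/def2-SVP in the gas phase. Beside it stands a barrier of 25.8 kcal/mol in electronic energy above the complex of the two partners at ωB97M-V/def2-TZVP//B3LYP-D3(BJ)/def2-SVP in the gas phase.

Now return to C2-C6 and O5-C1. At 50% of the stretch of the path in which the bonds change the electronic energy at B3LYP-D3(BJ)/def2-SVP in the gas phase is 17.7 kcal/mol above the complex of the two partners, with C2-C6 at 2.25 Å (bond order 0.37), O5-C1 at 1.99 Å (0.43). Note that the point at 50% of that stretch is not the path's end: its energy stands 44.0 kcal/mol above the minimum at the product end of the path. The step comes with a reaction energy of -26.3 kcal/mol in electronic energy between the minima at the two ends of the path at B3LYP-D3(BJ)/def2-SVP in the gas phase. The def2-SVP basis is too small for the bonds of oxidised sulfur. This step's reaction energy is better taken from ωB97M-V/def2-TZVP, which on the same geometries gives -23.1 kcal/mol.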